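`C[C@]1(C=O)C[C@:7]2(C)[N:3]=[CH:2][C@H:8]1[N:6]=[N:5]2>>C[C@]1(C=O)C[C:7](C)=[N:3][CH:2]=[CH:8]1.[N:6]#[N:5]`

`COC(=O)[C@@:7]12C[C@](C)(C=O)[C@@H:8]([CH:2]=[N:3]1)[N:6]=[N:5]2>>COC(=O)[C:7]1=[N:3][CH:2]=[CH:8][C@@](C)(C=O)C1.[N:6]#[N:5]`

As drawn, from left to right, either reaction is a retro-Diels-Alder loss of dinitrogen from the bridged adduct of an azine and an alkene or allene.

What stays the same in the methyl member and the methoxycarbonyl member: the cage and the bond changes. Each reactant is a bridged bicycle with bridgeheads C7 and C8. Three bridges join them: N3 and C2, double-bonded to each other; N5 and N6, also double-bonded to each other; and a bridge of two carbons, a methylene on C7 and a quaternary carbon on C8. In both members that quaternary carbon carries a methyl group and a formyl group, and C8 carries one hydrogen.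

Two bonds break as drawn, C7-N5 and N6-C8, and no new connection between atoms forms. In the same step C7-N3 rises to a double bond, C8-C2 rises to a double bond, and C2-N3 drops to a single bond. N5 and N6 leave as dinitrogen, with N5-N6 drawn as a triple bond. The other product is a single ring of six atoms, five carbons and one nitrogen. Its quaternary carbon still has the methyl group and the formyl group.

The one change is the group on C7: a methyl group in the methyl member, a methoxycarbonyl group in the methoxycarbonyl member. Note for later: it sits directly on a reacting atom. The carbonyl carbon of the methoxycarbonyl group is the atom bonded to C7.

No lower barrier is named where the two lie within 1.0 kcal/mol; the numbers compared are electronic energies at B3LYP-D3(BJ)/def2-SVP; each structure is the one optimised in the gas phase, with the solvent model added by a single-point calculation; the zero of both barriers is the reactant at its lowest located minimum.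

In the gas phase the barrier is 6.9 kcal/mol for the methyl member and 5.8 kcal/mol for the methoxycarbonyl member: the methoxycarbonyl member has the lower barrier, by 1.1 kcal/mol.

The methyl member's barrier stands at 7.9 kcal/mol and the methoxycarbonyl member's at 6.5 kcal/mol in a conductor-like polarizable continuum model of toluene: the methoxycarbonyl member has the lower barrier, by 1.4 kcal/mol.

Between the gas phase and the conductor-like model of toluene the two barriers move by +1.0 kcal/mol (the methyl member) and +0.7 kcal/mol (the methoxycarbonyl member); the gap, the methoxycarbonyl member's barrier less the methyl member's, goes from -1.1 kcal/mol to -1.4 kcal/mol: a move of 0.3 kcal/mol.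

Over 416 counted pairs, made of 385 reactions of this class, a gap moves by 0.1 kcal/mol in the median where a barrier moves by 1.0 kcal/mol (sizes alone), and by 0.2 kcal/mol or less in eight pairs of ten; 71 of the pairs have a gap that is called in the gas phase: in the conductor-like model of toluene the order is kept in 58 of these, turned round in none and too close to call in 13; this pair is among those counted.

Should a further pair of this class come up, the gap in the conductor-like model of toluene is usually found within 0.2 kcal/mol of the gap in the gas phase; the barriers themselves move at least twice as far: 1.0 kcal/mol in the median against 0.1 kcal/mol; how true the continuum model is lies outside these numbers.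

This pair's gap moves by 0.3 kcal/mol, beyond the allowance of 0.2 kcal/mol; the order of the two holds, with the methoxycarbonyl member the lower in the gas phase as in the conductor-like model of toluene.

How often such an estimate holds was counted on some computed cases of the class; for further cases it may hold less often.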